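Read from its labelled structures, `C[C:8]1=[CH:1][C:9](=O)[C@@:2]1(C)F>>C/[C:8]([CH:1]=[C:9]=O)=[C:2](/C)F` starts from a four-membered ring built from C8, C1, C9 and C2. C2 is the saturated ring carbon: it carries a fluorine atom and a methyl group. Its neighbour C9 carries the carbonyl oxygen. Its other neighbour, C8, carries a methyl group and is doubly bonded to C1, which holds the one ring hydrogen. On the right of the arrow the ring is gone. C9-C2 breaks. C9-C1 rises to a double bond, C8-C2 rises to a double bond, and C1-C8 drops to a single bond. The fluorine atom and both methyl groups stay on their carbons, and C9 keeps its oxygen, so that in the open chain C9 carries two double bonds.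

The step drawn here, read from left to right, is an electrocyclic ring opening of a cyclobutenone to a vinylketene.

The saddle point and the minima on both sides were optimised at B3LYP-D3(BJ)/def2-SVP, and every other level here is a single point on those geometries. What does the passage over the saddle point cost, how do the two sides of the arrow compare in energy, and how far do those numbers differ from level to level? What follows is electronic energy at B3LYP-D3(BJ)/def2-SVP in the gas phase wherever nothing else is named, with each barrier counted from the reactant at its lowest located minimum. The step has a 25.7 kcal/mol barrier in electronic energy above the reactant at its lowest located minimum at B3LYP-D3(BJ)/def2-SVP in the gas phase. Ring and open chain are separated by a reaction energy of -2.7 kcal/mol in electronic energy between the separate, relaxed molecules of the two sides at B3LYP-D3(BJ)/def2-SVP in the gas phase.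

With the dispersion term taken off and the basis set kept, the same geometries yield a 26.1 kcal/mol barrier in electronic energy above the reactant at its lowest located minimum at B3LYP/def2-SVP//B3LYP-D3(BJ)/def2-SVP in the gas phase. For ring and open chain the calculation returns a reaction energy of -2.6 kcal/mol in electronic energy between the separate, relaxed molecules of the two sides at B3LYP/def2-SVP//B3LYP-D3(BJ)/def2-SVP in the gas phase. At B3LYP-D3(BJ)/def2-SVP, in electronic energy, the D3(BJ) dispersion term moves the barrier, counted from the reactant at its lowest located minimum, by 0.4 kcal/mol, which counts as about the same.

With a different functional and a different basis set, those geometries carry a 27.7 kcal/mol barrier in electronic energy above the reactant at its lowest located minimum at PBE0-D3(BJ)/def2-TZVP//B3LYP-D3(BJ)/def2-SVP in the gas phase. The two sides of the arrow stand at a reaction energy of 1.2 kcal/mol in electronic energy between the separate, relaxed molecules of the two sides at PBE0-D3(BJ)/def2-TZVP//B3LYP-D3(BJ)/def2-SVP in the gas phase. Going from B3LYP-D3(BJ)/def2-SVP to PBE0-D3(BJ)/def2-TZVP//B3LYP-D3(BJ)/def2-SVP, in electronic energy in the gas phase, raises the barrier, counted from the reactant at its lowest located minimum, by 2.0 kcal/mol.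

Another functional paired with that same basis set yields, on the same geometries, a 29.9 kcal/mol barrier in electronic energy above the reactant at its lowest located minimum at ωB97X-D/def2-TZVP//B3LYP-D3(BJ)/def2-SVP in the gas phase. Ring and open chain stand at a reaction energy of 1.2 kcal/mol in electronic energy between the separate, relaxed molecules of the two sides at ωB97X-D/def2-TZVP//B3LYP-D3(BJ)/def2-SVP in the gas phase. Going from B3LYP-D3(BJ)/def2-SVP to ωB97X-D/def2-TZVP//B3LYP-D3(BJ)/def2-SVP, in electronic energy in the gas phase, raises the barrier, counted from the reactant at its lowest located minimum, by 4.3 kcal/mol.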